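`COC(=O)[N-:5]/[N+:7](C)=[N:8]/C.c1csc([C:2]#[CH:9])c1>>COC(=O)[N:5]1[N:7](C)[N:8](C)[C:2](c2cccs2)=[CH:9]1`

`CC(=O)[N-:5]/[N+:7](C)=[N:8]/C.c1csc([C:2]#[CH:9])c1>>CC(=O)[N:5]1[N:7](C)[N:8](C)[C:2](c2cccs2)=[CH:9]1`

The pair shown is made of two reactions of a single class: from left to right as drawn, a 1,3-dipolar cycloaddition of an azimine to an alkyne each time.

The methoxycarbonyl member carries a methoxycarbonyl group on N5 where the acetyl member carries an acetyl group, and that is the one change between the two reactions. Two molecules stand on the left-hand side of each. One is an azimine, a chain of the three nitrogen atoms N5, N7 and N8: N5 bears the varied group and a formal negative charge, N7 bears a methyl group and a formal positive charge, and N8 bears a methyl group and is doubly bonded to N7. The other is an alkyne with a triple bond between C2 and C9; C2 bears a thiophene ring, joined through the ring carbon next to sulfur, and C9 bears a hydrogen. One molecule stands on the right-hand side of each: a five-membered ring of N5, N7, N8, C2 and C9, with the formal charges gone. Two bonds form, N8-C2 and N5-C9, and they close that ring. N8-N7 drops to a single bond, and C2-C9 is a double bond on the right-hand side. No bond breaks outright. The varied group stands directly on N5 on both sides, and N5 is an atom of the new bond N5-C9. The carbonyl carbon of the group is bonded to N5; it carries a methoxy group in the methoxycarbonyl member and a methyl group in the acetyl member, so the atoms that differ begin two bonds away from N5.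

The reaction energies compared are electronic ones, from the single level B3LYP-D3(BJ)/def2-SVP; right-hand side less left-hand side, taken between the separate, relaxed molecules of the two sides: that is either member's reaction energy; lower means more negative or less positive, and a lower member is named only where the two differ by more than 1.0 kcal/mol; the four numbers rest on the structures optimised in the gas phase.

The reaction energies in the gas phase are -66.1 kcal/mol (the methoxycarbonyl member) and -68.6 kcal/mol (the acetyl member): the acetyl member is lower in reaction energy by 2.5 kcal/mol.

The methoxycarbonyl member's reaction energy in a conductor-like polarizable continuum model of acetonitrile amounts to -57.6 kcal/mol, the acetyl member's to -61.6 kcal/mol: the acetyl member is lower in reaction energy by 4.0 kcal/mol.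

Run the acetyl member's reaction forwards and the methoxycarbonyl member's backwards, on paper: the energy of that exchange is the acetyl member's reaction energy less the methoxycarbonyl member's.

Between the gas phase and the conductor-like model of acetonitrile the shifts in reaction energy are +8.5 kcal/mol for the methoxycarbonyl member, +7.0 kcal/mol for the acetyl member; the difference reads -2.5 kcal/mol in the gas phase and -4.0 kcal/mol in the conductor-like model of acetonitrile and so changes by 1.5 kcal/mol.

For 570 pairs from 377 reactions of the class, a reaction energy shifts by 6.7 kcal/mol in the median, a difference by 1.4 kcal/mol (sizes only); eight in ten differences change by 3.1 kcal/mol at most; of 447 pairs with a lower member in the gas phase, that member is still the lower in the conductor-like model of acetonitrile in 399, the other one in 4, and the call is too close in 44; that count includes this pair.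

If a further pair from the class is to be judged, the difference in the gas phase serves as the estimate in the conductor-like model of acetonitrile, to within 3.1 kcal/mol eight times out of ten; in 399 of the 447 ranked pairs the lower member stays the same; one reaction energy alone shifts by 6.7 kcal/mol in the median, at least double the 1.4 kcal/mol of a difference; the counts compare one setting with the other and give no verdict on the continuum model.

The rule, applied to this pair, misses by 1.5 kcal/mol, within the 3.1 kcal/mol allowed; the ranking is the same both times: the acetyl member lies lower in the gas phase and in the conductor-like model of acetonitrile.

How often such an estimate holds was counted on some computed cases of the class; for further cases it may hold less often.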